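Let us look at what sits on the reacting atoms in `CC[N+:1](=[CH2:3])[O-:7].C/[CH:8]=[CH:4]/[N+](=O)[O-]>>CC[N:1]1[CH2:3][C@H:4]([N+](=O)[O-])[C@@H:8](C)[O:7]1`. N1 carries the ethyl group and a formal positive charge, O7 carries a formal negative charge, and C3 is a methylene end. On the other partner, C4 bears the nitro group and C8 bears the methyl group. Two bonds must form, C3-C4 and O7-C8. C3-N1 drops to a single bond, and C4-C8 drops to a single bond. The product is a five-membered ring holding N1, C3, C4, C8 and O7. The path we follow here is the exo one.

As drawn, from left to right, this step is a 1,3-dipolar cycloaddition of a nitrone to an alkene.

We have a blind forecast on the board. The forecaster reasoned that the nitro group should lower the acceptor orbital of the alkene and that the gap to the donor orbital of the nitrone should be small. It expected a low barrier from that. The forecaster reasoned that trading two pi bonds for two new single bonds should make the step exothermic. It expected the weak nitrogen-oxygen bond of the ring and the lost stabilisation of the nitrone to temper that gain.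

Now we want numbers. What follows is electronic energy at ωB97M-V/def2-TZVP on geometries from B3LYP-D3(BJ)/def2-SVP in the gas phase, with each barrier counted from the separated molecules, wherever nothing else is named. In electronic energy the calculation gives a barrier of 7.7 kcal/mol in electronic energy above the separated molecules at ωB97M-V/def2-TZVP//B3LYP-D3(BJ)/def2-SVP in the gas phase. The blind forecast of 13.0 kcal/mol for the barrier in electronic energy above the separated molecules at ωB97M-V/def2-TZVP//B3LYP-D3(BJ)/def2-SVP in the gas phase was 5.3 kcal/mol too high.

Let us walk through the kinds of energy. Next on the board is zero-point energy, which brings a barrier of 9.5 kcal/mol in electronic energy with zero-point energy above the separated molecules at ωB97M-V/def2-TZVP//B3LYP-D3(BJ)/def2-SVP in the gas phase. The enthalpy of activation is the difference in heat content between the saddle point and the starting molecules at constant pressure. For this step we write down a barrier of 8.8 kcal/mol in enthalpy above the separated molecules at ωB97M-V/def2-TZVP//B3LYP-D3(BJ)/def2-SVP in the gas phase. Harmonic free energy comes next, with a barrier of 22.5 kcal/mol in free energy (harmonic, 1 atm) above the separated molecules at ωB97M-V/def2-TZVP//B3LYP-D3(BJ)/def2-SVP in the gas phase. Treating the low modes after Grimme gives a barrier of 23.0 kcal/mol in free energy (low modes after Grimme, 1 atm) above the separated molecules at ωB97M-V/def2-TZVP//B3LYP-D3(BJ)/def2-SVP in the gas phase. Passing to the other standard state, we reach a barrier of 21.1 kcal/mol in free energy (low modes after Grimme, 1 M) above the separated molecules at ωB97M-V/def2-TZVP//B3LYP-D3(BJ)/def2-SVP in the gas phase.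

So far every count has started from the separated molecules. Where else can we start? The reactant end of the path is a minimum of its own, the complex of the two partners. From that complex the calculation has a barrier of 13.5 kcal/mol in electronic energy above the complex of the two partners at ωB97M-V/def2-TZVP//B3LYP-D3(BJ)/def2-SVP in the gas phase. The free-energy count from the same place gives a barrier of 16.2 kcal/mol in free energy (low modes after Grimme, 1 M) above the complex of the two partners at ωB97M-V/def2-TZVP//B3LYP-D3(BJ)/def2-SVP in the gas phase.

Where does the step lead? The step has a reaction energy that comes to -27.0 kcal/mol in electronic energy between the minima at the two ends of the path at ωB97M-V/def2-TZVP//B3LYP-D3(BJ)/def2-SVP in the gas phase. We also write down a reaction energy that comes to -21.0 kcal/mol in electronic energy between the minima at the two ends of the path at B3LYP-D3(BJ)/def2-SVP in the gas phase. The two sides have a reaction energy that comes to -33.4 kcal/mol in electronic energy between the separate, relaxed molecules of the two sides at ωB97M-V/def2-TZVP//B3LYP-D3(BJ)/def2-SVP in the gas phase. The blind forecast of -26.0 kcal/mol for the reaction energy in electronic energy between the separate, relaxed molecules of the two sides at ωB97M-V/def2-TZVP//B3LYP-D3(BJ)/def2-SVP in the gas phase was 7.4 kcal/mol too high.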